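Student: When somebody quotes "the barrier" of this cycloaddition, which number do they mean?

Tutor: Let us look at the structures as drawn. In `CC(=O)[N-:5][N+:6](C)=[CH2:1]` the methylene carbon C1 is doubly bonded to the cationic N6, which bears a methyl group, and N6 is joined to the anionic N5, which bears an acetyl group. In `FC(F)(F)[C:8]#[CH:9]` the trifluoromethyl group sits on C8, and C9 is the terminal carbon with its hydrogen. C1-C8 forms and N5-C9 forms, so a ring closes. C1-N6 drops to a single bond. The product `CC(=O)N1C=C(C(F)(F)F)CN1C` holds a five-membered ring.

From the structures alone, the forecaster reasoned that the trifluoromethyl group should bring the frontier orbitals of the two partners closer and keep the climb small. It thought that the acetyl group would stabilise the dipole and push the barrier up somewhat. For the reaction energy, the forecaster expected a strong release from trading a triple bond and a delocalised dipole for two sigma bonds and a ring double bond. It expected the lost delocalisation to take a little of that back.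

Now a convention is needed: barriers are counted from the separated molecules; unless something else is named they are given in electronic energy, in the gas phase, at ωB97M-V/def2-TZVP//B3LYP-D3(BJ)/def2-SVP. With that settled, the saddle point stands for a 6.9 kcal/mol barrier in electronic energy above the separated molecules at ωB97M-V/def2-TZVP//B3LYP-D3(BJ)/def2-SVP in the gas phase. On this height, the blind forecast of 13.0 kcal/mol for the barrier in electronic energy above the separated molecules at ωB97M-V/def2-TZVP//B3LYP-D3(BJ)/def2-SVP in the gas phase came out 6.1 kcal/mol too high. Across the whole step the calculation finds a reaction energy of -71.5 kcal/mol in electronic energy between the separate, relaxed molecules of the two sides at ωB97M-V/def2-TZVP//B3LYP-D3(BJ)/def2-SVP in the gas phase. The blind forecast of -52.0 kcal/mol for the reaction energy in electronic energy between the separate, relaxed molecules of the two sides at ωB97M-V/def2-TZVP//B3LYP-D3(BJ)/def2-SVP in the gas phase came out 19.5 kcal/mol too high.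

The same saddle point has other correct numbers. Take the starting point of the count. The two partners can form a complex on their way, and counting from there we get an 8.3 kcal/mol barrier in electronic energy above the complex of the two partners at ωB97M-V/def2-TZVP//B3LYP-D3(BJ)/def2-SVP in the gas phase.

Then take the level of theory, with the geometries left untouched: on the geometries optimised at B3LYP-D3(BJ)/def2-SVP, the saddle point's and those of the minima on both sides, the barrier in electronic energy above the separated molecules in the gas phase comes to 2.0 kcal/mol at B3LYP-D3(BJ)/def2-SVP, 2.1 kcal/mol at B3LYP-D3(BJ)/6-31G(d), 4.5 kcal/mol at M06-2X/6-31G(d), 8.2 kcal/mol at ωB97X-D/def2-TZVP and 6.9 kcal/mol at ωB97M-V/def2-TZVP. Against the geometry's own level the shifts can be told one by one. To begin, in electronic energy in the gas phase, the change from B3LYP-D3(BJ)/def2-SVP to B3LYP-D3(BJ)/6-31G(d)//B3LYP-D3(BJ)/def2-SVP moves the barrier, counted from the separated molecules, by 0.1 kcal/mol, which counts as about the same. Next, in electronic energy in the gas phase, the change from B3LYP-D3(BJ)/def2-SVP to M06-2X/6-31G(d)//B3LYP-D3(BJ)/def2-SVP raises the barrier, counted from the separated molecules, by 2.4 kcal/mol. Finally, in electronic energy in the gas phase, the change from B3LYP-D3(BJ)/def2-SVP to ωB97X-D/def2-TZVP//B3LYP-D3(BJ)/def2-SVP raises the barrier, counted from the separated molecules, by 6.2 kcal/mol.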